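`CN(C)C(=O)C[C:6](=[O:1])[CH2:5][SiH3:2]>>CN(C)C(=O)C[C:6]([O:1][SiH3:2])=[CH2:5]`

`COC(=O)CC[C:6](=[O:1])[CH2:5][SiH3:2]>>COC(=O)CC[C:6]([O:1][SiH3:2])=[CH2:5]`

Each of the two reactions drawn here, read from left to right, is a 1,3-shift of a silyl group from carbon to oxygen.

What stays the same in both molecules is the reacting core: a ketone carbon, C6, doubly bonded to O1, with a methylene carbon, C5, on one side and a silyl group, with its silicon Si2, attached to C5. In the dimethylcarbamoyl member and the (methoxycarbonyl)methyl member alike, Si2-O1 forms and Si2-C5 breaks. In the same step, C5-C6 rises to a double bond and C6-O1 drops to a single bond. On its other side, C6 carries an unlabelled methylene carbon in both molecules, and that carbon bears the one group that is changed. In the dimethylcarbamoyl member, the group is an amide carbonyl with two methyl groups on its nitrogen. In the (methoxycarbonyl)methyl member, it is a second methylene carbon carrying a methyl ester. Each group is joined to the atom next to C6, and no bond inside it forms or breaks. Each product is a silyl enol ether: C5 is a methylene end double-bonded to C6, O1 carries the silyl group, and the side chain on C6 stands as drawn in the reactant.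

Two barriers that lie 1.0 kcal/mol or less apart count as too close to call; the geometries come from B3LYP-D3(BJ)/def2-SVP for both levels; electronic energy and the gas phase hold for every barrier here; both members' barriers are counted from the reactant at its lowest located minimum.

The dimethylcarbamoyl member comes to a barrier of 33.7 kcal/mol at B3LYP-D3(BJ)/def2-SVP, the (methoxycarbonyl)methyl member to one of 32.2 kcal/mol, a gap of 1.5 kcal/mol with the (methoxycarbonyl)methyl member as the lower.

For the dimethylcarbamoyl member the barrier at B3LYP-D3(BJ)/def2-TZVP is 32.0 kcal/mol, for the (methoxycarbonyl)methyl member it is 29.5 kcal/mol: the two lie 2.5 kcal/mol apart, and the (methoxycarbonyl)methyl member has the lower barrier.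

Going from B3LYP-D3(BJ)/def2-SVP to B3LYP-D3(BJ)/def2-TZVP, the barrier of the dimethylcarbamoyl member moves by -1.7 kcal/mol, that of the (methoxycarbonyl)methyl member by -2.7 kcal/mol; the gap, the (methoxycarbonyl)methyl member's barrier less the dimethylcarbamoyl member's, goes from -1.5 kcal/mol to -2.5 kcal/mol: a move of 1.0 kcal/mol.

Across 196 counted pairs of 185 reactions in this class, 1.6 kcal/mol is the median size of a barrier's move and 0.4 kcal/mol that of a gap's; eight of ten gaps move by 0.7 kcal/mol or less; where the gap is called at B3LYP-D3(BJ)/def2-SVP, in 127 pairs, the order holds at B3LYP-D3(BJ)/def2-TZVP in 115, turns in none and is too close to call in 12; this pair is among those counted.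

Turning to a further pair of the class, the estimate of the gap at B3LYP-D3(BJ)/def2-TZVP is the gap at B3LYP-D3(BJ)/def2-SVP, to within 0.7 kcal/mol in eight cases of ten; against a gap's 0.4 kcal/mol, a barrier's own median move is 1.6 kcal/mol: twice as much or more; none of these numbers says how accurate either level is.

This pair's own move of the gap, 1.0 kcal/mol, lies beyond the 0.7 kcal/mol of eight in ten; the pair's order holds: the (methoxycarbonyl)methyl member has the lower barrier at B3LYP-D3(BJ)/def2-SVP and at B3LYP-D3(BJ)/def2-TZVP.

How often such an estimate holds was counted on some computed cases of the class; for further cases it may hold less often.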